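In `CC[C@@:7]1(c2ncco2)[CH2:2][C:9](=O)[O:8]1>>CC[C:7](c1ncco1)=[O:8].O=[C:9]=[CH2:2]`, an ethyl group and an oxazole ring sit on C7, the methylene carbon C2 stands next to it, and a carbonyl oxygen sits on C9. The step drawn here, read from left to right, is a [2+2] cycloreversion of a beta-lactone to a ketene and a carbonyl compound.

The reactant `CC[C@@:7]1(c2ncco2)[CH2:2][C:9](=O)[O:8]1` is built around a four-membered ring of C7, C2, C9 and O8. C7 is a quaternary carbon and a stereocentre, and its four neighbours are the ethyl carbon, the oxazole carbon, C2 and O8. The oxazole ring is five-membered and is joined to C7 through its carbon between the ring nitrogen and the ring oxygen; it carries no other substituent. C2 bears two hydrogens and no substituent, and links C7 to C9. C9 is the carbonyl carbon of the lactone, and its single bond to O8 completes the ester link. The drawn reactant and both drawn products carry no formal charge.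

Two bonds of the four-membered ring break, C2-C7 and O8-C9, and these two share no atom. The ring therefore comes apart into two molecules, with nothing added from outside. In the ketone `CC[C:7](=[O:8])c1ncco1`, C7-O8 rises to a double bond; C7 now bears the ethyl group, the oxazole ring and O8, and the stereocentre is gone. In the ketene `[CH2:2]=[C:9]=O`, C2-C9 rises to a double bond, and C9 stands between the methylene carbon C2 and its carbonyl oxygen. The ethyl group and the oxazole ring take part in none of these bond changes.

The geometries come from B3LYP-D3(BJ)/def2-SVP; the barriers, electronic energies in the gas phase, count from the reactant at its lowest located minimum. From B3LYP/def2-SVP to B3LYP-D3(BJ)/def2-SVP this step's barrier goes from 49.6 kcal/mol to 49.2 kcal/mol: by -0.4 kcal/mol. Its class, 164 steps computed alike, has a median of -0.6 kcal/mol for that change, with eight of ten from -1.1 kcal/mol to 0.0 kcal/mol: this step lies inside that span. In eight of ten or more of these steps the class's median, added to the barrier at B3LYP/def2-SVP, gave the barrier at B3LYP-D3(BJ)/def2-SVP to within 0.6 kcal/mol: on a next step of the class computed alike allow for that much. This step's own sum, 49.0 kcal/mol, misses its barrier at B3LYP-D3(BJ)/def2-SVP by 0.2 kcal/mol: within the allowance; with nothing added the two barriers lie 0.4 kcal/mol apart; this step is one of the 164 steps counted. On the same geometries the more reliable ωB97M-V/def2-TZVP gives this step a barrier of 57.6 kcal/mol.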